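I want the bonds made and broken, atom label by atom label, in this reaction: `O/N=C\c1nc2c(NC(c3ccc(cc3)-[c:11]3[n:4][n:3][c:8]([n:7][n:9]3)C)=O)nc(nc2nc1)SC.[CH:2]1=[CH:1]CC1>>n1c(cnc2nc(nc(c12)NC(c1ccc([C@:11]23[N:9]=[N:7][C@@:8]([N:3]=[N:4]2)(C)[C@H:1]2CC[C@H:2]23)cc1)=O)SC)/C=N\O`. C11-C2 forms. C8-C1 forms. I see no bond that breaks outright. C2-C1 becomes a single bond. C11-N4, C11-N9, N3-C8 and C8-N7 each drop to a single bond. N4-N3 and N7-N9 each rise to a double bond. As drawn, the step is a cycloaddition of an alkene to a tetrazine, as far as the bicycle that still holds nitrogen.

Now the neighbours. C8 carries a methyl group. C11 carries the benzene ring, and that ring leads through an amide to the fused ring system with the oxime. C1 and C2 each hold one hydrogen, and two methylene carbons close their ring. In the product, three bridges join C11 and C8: N4 and N3, N9 and N7, C2 and C1.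

The two ring carbons of the substrate differ in their groups, so I have questions. Which new bond is shorter at the transition state? What bond orders do the bonds carry there? Which partner gives up charge? How high is the barrier? Where does the energy of the product lie? A neural network potential named OrbMol v2 produced both geometries and energies. The potential approximates ωB97M-V with def2-TZVPD. A small network trained on like steps at the potential's target DFT level corrected both geometries and energies.

I take the lengths now. C8-C1 at the saddle point, 2.11 Å, is shorter than C11-C2, 2.18 Å. Beside that I set C11-C2 at 1.55 Å at the product end of the path and C8-C1 at 1.54 Å at the product end of the path.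

Next I pin down one term: Wiberg bond orders and charges stem from GFN2-xTB. For the new contacts I find C11-C2 with a bond order of 0.28 in the transition state and C8-C1 with a bond order of 0.32. The old alkene bond of the cyclobutene shows C2-C1 with a bond order of 1.52. I go round the six-membered ring next. At the carbon with the benzene ring I read C11-N4 with a bond order of 1.23 and C11-N9 with a bond order of 1.24. At the carbon with the methyl group I read N3-C8 with a bond order of 1.22 and C8-N7 with a bond order of 1.23. The nitrogen pairs show N4-N3 with a bond order of 1.55 and N7-N9 with a bond order of 1.54.

Now the charge between the partners. The cyclobutene has given up electron density at the saddle point. On the other side, the substrate has taken up electron density at the saddle point.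

I turn to energies.

Now the convention: counting starts at the isolated molecules, in gas-phase electronic energy.

How high is the step? The calculation yields a 9.2 kcal/mol barrier. The path began from one starting conformer.

And the two sides against each other? I write down a -29.5 kcal/mol reaction energy between the isolated, relaxed molecules of the two sides.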